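Which bonds have to be made and broken, and between which labelled atoms, on the way across `CC(=O)[N-:8][N+:4](C)=[CH2:3].C1CC1[C:7]#[CH:9]>>CC(=O)[N:8]1[N:4](C)[CH2:3][CH:9]=[C:7]1C1CC1`?

The step drawn here, read from left to right, is a 1,3-dipolar cycloaddition of an azomethine imine to an alkyne.

What does the left-hand molecule bring? The molecule `[CH2:3]=[N+:4](C)[N-:8]C(C)=O` is the azomethine imine, a chain of three atoms: C3, N4 and N8. C3 is a methylene end with two hydrogens, held to N4 by a double bond. N4 carries a methyl group and the formal positive charge. N8 is singly bonded to N4, carries the formal negative charge and bears an acetyl group through its carbonyl carbon.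

And the other molecule? The alkyne `[CH:9]#[C:7]C1CC1` has its triple bond between C7 and C9. C9 is the terminal carbon and bears one hydrogen. C7 bears a cyclopropyl group, a three-membered ring of carbons that stays intact from left to right.

Which atom meets which? The ends of the chain go to the two alkyne carbons: C3 to C9, and N8 to C7. The methylene end thus takes the hydrogen-bearing carbon, and the acetyl-bearing nitrogen takes the cyclopropyl-bearing carbon. Two bonds form, the new bonds C3-C9 and N8-C7. C3-N4 drops to a single bond, and C9-C7 drops to a double bond. No bond breaks outright.

What is new on the right? The product `CC(=O)[N:8]1[C:7](C2CC2)=[CH:9][CH2:3][N:4]1C` has a five-membered ring of N8, N4, C3, C9 and C7, with its one double bond between C9 and C7. Both formal charges are gone. N8 keeps the acetyl group, N4 the methyl group, C7 the cyclopropyl group and C9 its hydrogen, and C3 is now a ring methylene.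

Counted from the separated molecules; in this class two molecules meet at the saddle point; all at B3LYP-D3(BJ)/def2-SVP, geometries and harmonic frequencies too, as ideal gases at 298.15 K and 1 atm each. Added here are the changes in zero-point energy and thermal enthalpy and the entropy term, which is minus the temperature times the change in entropy. The barrier goes from 5.8 kcal/mol in electronic energy to 19.6 kcal/mol in free energy: by +13.8 kcal/mol. The entropy term alone comes to +13.3 kcal/mol: at the saddle point two molecules move as one unit, and free motion has turned into vibration. 54 reactions counted for the class: a median correction of +13.2 kcal/mol, four in five between +11.7 kcal/mol and +15.0 kcal/mol; here it lies inside that range. Among these reactions a correction of +13.2 kcal/mol brought the electronic barrier to the one in free energy, within a margin of 1.8 kcal/mol, in at least four cases in five. Here: 5.8 kcal/mol plus 13.2 kcal/mol makes 19.0 kcal/mol, against 19.6 kcal/mol computed: 0.6 kcal/mol apart, inside the margin.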